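As drawn, `CO[C:3](=[CH2:7])[N-:8][N+:4]#[C:2]c1ccccc1Cl>>CO[C:3]1=[N:8][N:4]=[C:2](c2ccccc2Cl)[CH2:7]1` places a methoxy group on C3, which is joined to the methylene end C7 by a double bond and to N8 by a single bond. N8 bears a formal negative charge and N4 a formal positive one. N4 is triple-bonded to C2, and C2 carries an ortho-chlorophenyl group. The open chain runs C7, C3, N8, N4, C2, so its two ends are the atoms that must meet. C2-C7 forms, and that new bond closes a ring. The new ring of the product holds five atoms, three carbons and two nitrogens. In the same step, C3-C7 drops to a single bond, N8-C3 rises to a double bond, and C2-N4 drops from a triple to a double bond. The product carries no formal charges.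

As drawn, from left to right, this step is a 1,5-electrocyclisation of an N-vinyl nitrile imine.

How high is the barrier of this closure, and what does the number depend on? From which point on the path is it counted, how far does it shift when the method changes on the same geometries, and does a surrounding continuum move it?

Here, energies are given in electronic energy at ωB97M-V/def2-TZVP//B3LYP-D3(BJ)/def2-SVP in the gas phase and a barrier is counted from the reactant at its lowest located minimum, unless something else is named. The saddle point of the closure has a barrier that comes to 12.5 kcal/mol above the reactant at its lowest located minimum, in electronic energy at ωB97M-V/def2-TZVP//B3LYP-D3(BJ)/def2-SVP in the gas phase.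

The reactant is one molecule, and its path offers a second starting point for the count. Counted that way, the same saddle point has a barrier that comes to 11.2 kcal/mol above the minimum at the reactant end of the path, in electronic energy at ωB97M-V/def2-TZVP//B3LYP-D3(BJ)/def2-SVP in the gas phase.

The next question is what each method gives while the geometries stay as they are. The barrier in electronic energy above the reactant at its lowest located minimum in the gas phase, always with the saddle point and the minima on both sides as optimised at B3LYP-D3(BJ)/def2-SVP, comes to 15.9 kcal/mol at B3LYP-D3(BJ)/def2-SVP, 13.6 kcal/mol at B3LYP-D3(BJ)/6-31G(d), 15.5 kcal/mol at PBE0-D3(BJ)/def2-TZVP and 12.5 kcal/mol at ωB97M-V/def2-TZVP. Two of these values can also be read as shifts against the method that produced the geometries. In electronic energy in the gas phase, the change from B3LYP-D3(BJ)/def2-SVP to B3LYP-D3(BJ)/6-31G(d)//B3LYP-D3(BJ)/def2-SVP lowers the barrier, counted from the reactant at its lowest located minimum, by 2.3 kcal/mol. In electronic energy in the gas phase, the change from B3LYP-D3(BJ)/def2-SVP to PBE0-D3(BJ)/def2-TZVP//B3LYP-D3(BJ)/def2-SVP moves the barrier, counted from the reactant at its lowest located minimum, by 0.4 kcal/mol: the two values count as about the same.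

The last question concerns the medium. Two solvents enter the calculation, each through two continuum models. For one solvent, the barrier, counted from the reactant at its lowest located minimum, moves by 0.3 kcal/mol on the way from the gas phase into a conductor-like polarizable continuum model of acetonitrile, at B3LYP-D3(BJ)/def2-SVP, in electronic energy: the two values count as about the same. With its second model, the barrier, counted from the reactant at its lowest located minimum, moves by 0.2 kcal/mol on the way from the gas phase into the SMD (solvation model based on density) continuum model of acetonitrile, at B3LYP-D3(BJ)/def2-SVP, in electronic energy: the two values count as about the same. For the other solvent, the barrier, counted from the reactant at its lowest located minimum, moves by 0.2 kcal/mol on the way from the gas phase into a conductor-like polarizable continuum model of toluene, at B3LYP-D3(BJ)/def2-SVP, in electronic energy: the two values count as about the same. With the second model there, the barrier, counted from the reactant at its lowest located minimum, moves by 0.1 kcal/mol on the way from the gas phase into the SMD (solvation model based on density) continuum model of toluene, at B3LYP-D3(BJ)/def2-SVP, in electronic energy: the two values count as about the same.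

What remains is where the step leads, the closed ring of the product. The step has a reaction energy of -44.4 kcal/mol between the minima at the two ends of the path, in electronic energy at B3LYP-D3(BJ)/def2-SVP in the gas phase. The path has a reaction energy of -55.5 kcal/mol between the minima at the two ends of the path, in electronic energy at ωB97M-V/def2-TZVP//B3LYP-D3(BJ)/def2-SVP in the gas phase.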